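The question is which bonds change in the step `C[c:1]1[cH:3][c:8](N)[nH][cH:2]1>>C[C:1]1=[CH:3][C@:8]2(N)N[C@H:2]12` and how high its barrier is. In the reactant `C[c:1]1[cH:2][nH][c:8](N)[cH:3]1`, a pyrrole with a five-membered ring, the amino group sits on C8 beside the ring nitrogen, the methyl group sits on C1, and C2 and C3 each carry one hydrogen; the ring nitrogen, which bears a hydrogen of its own, links C8 to C2. Sorted by what happens to the bonds, this step stands with steps that start from one molecule, from two public data sets, recomputed at one level, in which likewise a carbon-carbon bond forms, an aromatic carbon-carbon bond becomes a double bond, two aromatic carbon-carbon bonds become single bonds and two aromatic carbon-nitrogen bonds become single bonds. In the steps of one class the same bonds change and the same ones share an atom; the members have at most 9 non-hydrogen atoms.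

One molecule reacts alone. C2 and C8 are the two ring carbons flanking the nitrogen, and they become linked across the ring: C2-C8 forms. As drawn, C1-C2 and C8-C3 are the double bonds of the reactant. In the same step, C1-C2 drops to a single bond, C8-C3 drops to a single bond, and C1-C3 rises to a double bond. In the product `C[C:1]1=[CH:3][C@:8]2(N)N[C@H:2]12`, C2-C8 is the new bond shared by two new rings: a four-membered carbon ring of C1, C3, C8 and C2, which holds the double bond, and a three-membered ring of C2, C8 and the nitrogen. C8 now bears the amino group, the nitrogen, C2 and C3; C2 bears one hydrogen, the nitrogen, C1 and C8.

The two barriers told here count from the minimum at the reactant end of the path; in this class one molecule passes through the saddle point; all at B3LYP-D3(BJ)/def2-SVP in the gas phase, the geometries and harmonic frequencies too. Zero-point energy is what a molecule's vibrations keep at absolute zero; a barrier takes in its change from starting point to saddle point. This step's barrier: 88.9 kcal/mol in electronic energy, 86.0 kcal/mol with zero-point energy; the correction is -2.9 kcal/mol. 58 steps counted for the class: a median correction of -2.4 kcal/mol, four in five between -2.9 kcal/mol and -1.6 kcal/mol; this step's correction lies at the lower end of that range. To estimate a further step of this class, take 2.4 kcal/mol off its electronic barrier and expect to be within 0.8 kcal/mol, as for at least four in five counted steps. 88.9 kcal/mol less 2.4 kcal/mol leaves 86.5 kcal/mol; computed: 86.0 kcal/mol; the gap, 0.5 kcal/mol, lies inside the margin.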